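Which bonds have to be made and which broken in `C[C:5]#[N+:6][S-:8].C[C:4]1=[CH:3]CCCC1=O>>C[C:5]1=[N:6][S:8][C@:4]2(C)C(=O)CCC[C@H:3]12`? Two bonds form, C5-C3 and S8-C4. Nothing breaks outright: C5-N6 drops to a double bond and C3-C4 drops to a single bond. Let us take the partners one at a time, and you can keep your eye on the labels.

On the left stands `C[C:5]#[N+:6][S-:8]`, a chain of three atoms. C5 carries a methyl group and is triple-bonded to N6; N6 bears a formal plus charge, and S8, at the other end, bears a formal minus charge. Which atoms of this chain take up new bonds? Its two ends, C5 and S8, while N6, in the middle, takes no new partner.

Beside it stands `C[C:4]1=[CH:3]CCCC1=O`, a six-membered ring with a ketone. C4 carries a methyl group and is joined to the carbonyl carbon; C3 carries one hydrogen and is joined to a methylene group of the ring. The chain adds across the double bond between these two atoms.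

Which end goes where? As drawn, the carbon end C5 joins C3, and the sulfur end S8 joins C4, the ring carbon with the methyl group next to the ketone.

Now read the product, `C[C:5]1=[N:6][S:8][C@:4]2(C)C(=O)CCC[C@H:3]12`. You see a new five-membered ring made of C5, N6, S8, C4 and C3, and it shares the edge between C3 and C4 with the six-membered ring. What became of the formal charges? Both are gone: N6 and S8 are neutral as drawn. C3 and C4 are both stereocentres in the product as drawn, and the ketone stands unchanged on both sides of the arrow. How high is the barrier on the way there?

No structure was relaxed in a solvent: each number there rests on single points at the gas-phase geometries and is set against the gas phase; energies are electronic, at B3LYP-D3(BJ)/def2-SVP, the barrier counted from the complex of the two partners; 0.5 kcal/mol or less counts as about the same. For this step the calculation finds a barrier of 10.2 kcal/mol in the gas phase. Acetonitrile raises the barrier by 2.5 kcal/mol in the conductor-like model and raises it by 2.7 kcal/mol in SMD. Toluene raises the barrier by 1.2 kcal/mol in the conductor-like model and raises it by 1.7 kcal/mol in SMD. In the conductor-like model the barrier comes out 1.3 kcal/mol higher in acetonitrile than in toluene. By charge is meant the IAO charge. The labelled atoms are C5, N6 and S8 of the three-atom chain and C3 and C4 of the ring double bond; at them C5-C3 and S8-C4 form, C5-N6 drops to a double bond and C3-C4 drops to a single bond. The labelled atoms bear about as much charge, whatever its sign, at the transition state as at the reactant end of the path. In every 100 steps computed alike whose labelled atoms bear about as much charge, signs aside, at the transition state, acetonitrile in the conductor-like model lowers the barrier in 48, raises it in 17 and leaves it about the same in 35: this step belongs to the 17 with the higher barrier; in SMD acetonitrile raises this step's barrier.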